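`C[CH:8]=[N+:9]=[N-:5].COC[C:2]1=[CH:3]CCC1`

Notes for later, on what "the barrier" of one saddle point means. The ring in which the bonds change has five atoms, C8, N9, N5, C2 and C3, and the reaction as drawn puts them in place: `C[CH:8]=[N+:9]=[N-:5].COC[C:2]1=[CH:3]CCC1>>COC[C@@:2]12CCC[C@@H:3]1[C@@H:8](C)[N:9]=[N:5]2`. As drawn, from left to right, this step is a 1,3-dipolar cycloaddition of a diazo compound to an alkene.

Left side first. In `C[CH:8]=[N+:9]=[N-:5]`, C8 carries a methyl group and one hydrogen, N9 is the middle nitrogen with the formal plus charge, and N5 is the terminal nitrogen with the formal minus charge. In `COC[C:2]1=[CH:3]CCC1`, the double bond of the five-membered carbocycle runs between C2 and C3. C2 bears the methoxymethyl group and C3 bears a hydrogen.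

Now the right side. Two bonds form, C8-C3 and N5-C2. C3-C2 drops to a single bond. C8-N9 drops to a single bond as well. The formal charges are gone in the product `COC[C@@:2]12CCC[C@@H:3]1[C@@H:8](C)[N:9]=[N:5]2`, where the old carbocycle shares C2 and C3 with a new five-membered ring of C2, C3, C8, N9 and N5.

What number belongs to this step? How high is the saddle point above the two separated molecules? How far does that height move when the same structures meet another level of theory, or a continuum medium? And where does the path end?

Convention for these notes: what follows is electronic energy at ωB97M-V/def2-TZVP on geometries from B3LYP-D3(BJ)/def2-SVP in the gas phase, with each barrier counted from the separated molecules, wherever nothing else is named. In those terms the step has a 13.5 kcal/mol barrier at ωB97M-V/def2-TZVP//B3LYP-D3(BJ)/def2-SVP in the gas phase, in electronic energy, above the separated molecules.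

Now keep the structures and swap the level. One set of structures, the saddle point and the minima on both sides as optimised at B3LYP-D3(BJ)/def2-SVP, gives a barrier in electronic energy above the separated molecules in the gas phase of 9.7 kcal/mol at B3LYP-D3(BJ)/def2-SVP, 12.4 kcal/mol at M06-2X/6-311+G(d,p), 9.4 kcal/mol at PBE0-D3(BJ)/def2-SVP, 12.8 kcal/mol at ωB97X-D/def2-SVP and 13.5 kcal/mol at ωB97M-V/def2-TZVP.

Each shift below starts from the level that made the geometries. Start with the first comparison: going from B3LYP-D3(BJ)/def2-SVP to M06-2X/6-311+G(d,p)//B3LYP-D3(BJ)/def2-SVP, in electronic energy in the gas phase, raises the barrier, counted from the separated molecules, by 2.7 kcal/mol. Next comes the second: going from B3LYP-D3(BJ)/def2-SVP to PBE0-D3(BJ)/def2-SVP//B3LYP-D3(BJ)/def2-SVP, in electronic energy in the gas phase, moves the barrier, counted from the separated molecules, by 0.3 kcal/mol: the two values count as about the same. The third comparison runs the same way: going from B3LYP-D3(BJ)/def2-SVP to ωB97X-D/def2-SVP//B3LYP-D3(BJ)/def2-SVP, in electronic energy in the gas phase, raises the barrier, counted from the separated molecules, by 3.1 kcal/mol.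

Continuum media come last, two models for each of two solvents. One solvent first: at B3LYP-D3(BJ)/def2-SVP, in electronic energy, a conductor-like polarizable continuum model of acetonitrile in place of the gas phase moves the barrier, counted from the separated molecules, by 0.3 kcal/mol: the two values count as about the same. Its second model: at B3LYP-D3(BJ)/def2-SVP, in electronic energy, the SMD (solvation model based on density) continuum model of acetonitrile in place of the gas phase moves the barrier, counted from the separated molecules, by 0.1 kcal/mol: the two values count as about the same. Then the other solvent: at B3LYP-D3(BJ)/def2-SVP, in electronic energy, a conductor-like polarizable continuum model of toluene in place of the gas phase moves the barrier, counted from the separated molecules, by 0.2 kcal/mol: the two values count as about the same. Its second model: at B3LYP-D3(BJ)/def2-SVP, in electronic energy, the SMD (solvation model based on density) continuum model of toluene in place of the gas phase moves the barrier, counted from the separated molecules, by 0.5 kcal/mol: the two values count as about the same.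

Where does the path lead? The step ends with a -31.7 kcal/mol reaction energy at B3LYP-D3(BJ)/def2-SVP in the gas phase, in electronic energy, between the minima at the two ends of the path. The step also has a -38.7 kcal/mol reaction energy at ωB97M-V/def2-TZVP//B3LYP-D3(BJ)/def2-SVP in the gas phase, in electronic energy, between the minima at the two ends of the path.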